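In `C/[CH:7]=[CH:8]/[CH2:2][SiH2:4]c1ccc([N+](=O)[O-])cc1>>C[C@H:7]([CH:8]=[CH2:2])[SiH2:4]c1ccc([N+](=O)[O-])cc1`, the left-hand structure has the silicon atom Si4 bearing two hydrogens, a para-nitrophenyl group and the methylene carbon C2. The step drawn here, read from left to right, is a 1,3-silyl shift of an allylsilane. The allyl chain of the reactant runs from C2 through C8 to C7, with C8 and C7 joined by a double bond. C8 carries one hydrogen, and C7 carries one hydrogen and a methyl group. As drawn, this methyl group and C2 stand trans across the C8-C7 double bond. Counted along the chain, C7 lies three bonds from Si4. The nitro group stands on the six-membered aromatic ring, para to the silicon substituent, and its nitrogen and one of its oxygens bear opposite formal charges. The aryl group stays on Si4 on both sides of the reaction, and the two hydrogens on silicon stay there as well. Reactant and product are isomers, and each of C2, C8 and C7 keeps its count of hydrogens. The changes lie in the bonds of Si4 and the chain. One silicon-carbon bond forms and one breaks: Si4-C7 forms and Si4-C2 breaks. Within the chain, C2-C8 rises to a double bond and C8-C7 drops to a single bond. New in the product are the Si4-C7 bond and a terminal double bond. C7 now bears silicon, methyl, hydrogen and a vinyl group, four different groups in a configuration defined by the drawing, and C2 is now the terminal methylene carbon of that vinyl group. B3LYP-D3(BJ)/def2-SVP, gas phase, for energies, geometries and harmonic frequencies alike; in this class one molecule passes through the saddle point, and both barriers count from the reactant at its lowest located minimum. Zero-point energy is what a molecule's vibrations keep at absolute zero; a barrier takes in its change from starting point to saddle point. A correction of -1.0 kcal/mol leads from 48.8 kcal/mol in electronic energy to 47.8 kcal/mol with zero-point energy. 145 reactions counted for the class: a median correction of -1.1 kcal/mol, four in five between -1.3 kcal/mol and -0.9 kcal/mol. What to try on a further reaction of the class: take off 1.1 kcal/mol, allow a margin of 0.2 kcal/mol; at least four cases in five stayed inside that. Here: 48.8 kcal/mol less 1.1 kcal/mol leaves 47.7 kcal/mol, against 47.8 kcal/mol computed: 0.1 kcal/mol apart, inside the margin.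

How often such an estimate holds was counted on some computed cases of the class; for further cases it may hold less often.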